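Two bonds have to be made in `COC(=O)[c:4]1[n:5][n:11][cH:6][n:2][n:8]1.CC[C:3]#[C:7]C>>CC[C:3]1=[C:7](C)[C@@:4]2(C(=O)OC)[N:5]=[N:11][C@@H:6]1[N:2]=[N:8]2`, C4-C7 and C6-C3, and none has to be broken outright. The azine `COC(=O)[c:4]1[n:5][n:11][cH:6][n:2][n:8]1` is a six-membered ring of two carbons and four nitrogens. The ester group stands on C4 and a hydrogen on C6, opposite each other in the ring. The alkyne `C[C:7]#[C:3]CC` carries an ethyl group on C3 and a methyl group on C7. C4 thus meets the methyl-bearing end of the alkyne, and C6 meets the ethyl-bearing end. Within the ring, C4-N5, C4-N8, N11-C6 and N2-C6 drop to single bonds, while N5-N11 and N8-N2 rise to double bonds. C7-C3 goes from a triple bond to a double bond. In the product, C4 and C6 are linked through C7-C3, through N5-N11 and through N8-N2.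

The step drawn here, read from left to right, is a Diels-Alder reaction of an azine with an alkyne.

How high is the saddle point on the way to this bicycle, and how does that number change with the way it is obtained? From here on, unless the sentence names something else, read every energy as electronic energy at ωB97M-V/def2-TZVP on geometries from B3LYP-D3(BJ)/def2-SVP in the gas phase and every barrier as measured from the separated molecules. On that footing the calculation finds a 14.2 kcal/mol barrier at ωB97M-V/def2-TZVP//B3LYP-D3(BJ)/def2-SVP in the gas phase, in electronic energy, above the separated molecules.

With the geometries held fixed, what does each level of theory give for this same saddle point? The barrier in electronic energy above the separated molecules in the gas phase, always with the saddle point and the minima on both sides as optimised at B3LYP-D3(BJ)/def2-SVP, comes to 9.4 kcal/mol at B3LYP-D3(BJ)/def2-SVP, 8.1 kcal/mol at B3LYP-D3(BJ)/6-31G(d), 14.4 kcal/mol at ωB97X-D/6-311+G(d,p), 16.7 kcal/mol at ωB97X-D/def2-TZVP and 14.2 kcal/mol at ωB97M-V/def2-TZVP. Each of these values can be read against the level that produced the geometries. Staying with the same functional, with B3LYP-D3(BJ)/def2-SVP as the reference, B3LYP-D3(BJ)/6-31G(d)//B3LYP-D3(BJ)/def2-SVP gives a barrier, counted from the separated molecules, that is 1.3 kcal/mol lower, in electronic energy in the gas phase. Next, with B3LYP-D3(BJ)/def2-SVP as the reference, ωB97X-D/6-311+G(d,p)//B3LYP-D3(BJ)/def2-SVP gives a barrier, counted from the separated molecules, that is 5.0 kcal/mol higher, in electronic energy in the gas phase. Then, with B3LYP-D3(BJ)/def2-SVP as the reference, ωB97X-D/def2-TZVP//B3LYP-D3(BJ)/def2-SVP gives a barrier, counted from the separated molecules, that is 7.3 kcal/mol higher, in electronic energy in the gas phase.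

One further question concerns the surrounding medium: what happens to this barrier in a continuum? Two solvents are at hand, each in two models. For the first solvent, the barrier, counted from the separated molecules, moves by 0.0 kcal/mol on the way from the gas phase into a conductor-like polarizable continuum model of acetonitrile, at B3LYP-D3(BJ)/def2-SVP, in electronic energy: the two values count as about the same. With its second model, the barrier, counted from the separated molecules, rises by 2.9 kcal/mol on the way from the gas phase into the SMD (solvation model based on density) continuum model of acetonitrile, at B3LYP-D3(BJ)/def2-SVP, in electronic energy. For the other solvent, the barrier, counted from the separated molecules, moves by 0.2 kcal/mol on the way from the gas phase into a conductor-like polarizable continuum model of toluene, at B3LYP-D3(BJ)/def2-SVP, in electronic energy: the two values count as about the same. With its second model, the barrier, counted from the separated molecules, rises by 3.8 kcal/mol on the way from the gas phase into the SMD (solvation model based on density) continuum model of toluene, at B3LYP-D3(BJ)/def2-SVP, in electronic energy.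

The last question is where the step leads, once the bicycle has closed. The step ends with a reaction energy of -29.3 kcal/mol at ωB97M-V/def2-TZVP//B3LYP-D3(BJ)/def2-SVP in the gas phase, in electronic energy, between the minima at the two ends of the path. The same step shows a reaction energy of -25.5 kcal/mol at B3LYP-D3(BJ)/def2-SVP in the gas phase, in electronic energy, between the minima at the two ends of the path.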